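Start with what sits on the reacting atoms in `CC[C@H:3]1[O:6][C:4](=O)[C:8]1(C)C>>CC[CH:3]=[O:6].C[C:8](C)=[C:4]=O`. C3 bears an ethyl group and a hydrogen, and it is a stereocentre, drawn with a defined configuration. C8 bears two methyl groups and no hydrogen; it is a quaternary carbon, joined to C3, C4 and those two methyl groups. C4 is the carbonyl carbon, and O6 is the ring oxygen between C4 and C3. As drawn, from left to right, this step is a [2+2] cycloreversion of a beta-lactone to a ketene and a carbonyl compound.

What does the ring look like? In `CC[C@H:3]1[O:6][C:4](=O)[C:8]1(C)C`, the atoms C3, O6, C4 and C8 make a four-membered ring, and its four sides are C3-O6, O6-C4, C4-C8 and C8-C3. Which sides are lost? Two opposite ones: C8-C3 breaks and O6-C4 breaks. The remaining two sides stay, and each gains a bond order.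

One molecule becomes two. C3 and O6 leave as the aldehyde `CC[CH:3]=[O:6]`: C3-O6 rises to a double bond, and C3 now bears the ethyl group, the hydrogen and that double bond to O6, with no stereocentre left. C8 and C4 leave as the ketene `C[C:8](C)=[C:4]=O`: C8-C4 rises to a double bond, and C4 now bears two double bonds, one to C8 and one to its carbonyl oxygen. Does any hydrogen move? None does, and the carbon-oxygen double bond at C4 stands on both sides as drawn.

Electronic energies in the gas phase, barriers from the reactant at its lowest located minimum; both levels on geometries from B3LYP-D3(BJ)/def2-SVP. Between B3LYP/def2-SVP and B3LYP-D3(BJ)/def2-SVP this step's barrier moves by -0.7 kcal/mol: from 56.7 kcal/mol to 56.0 kcal/mol. Of its class 161 steps are computed alike: for them that move has a median of -0.6 kcal/mol, and eight of ten lie between -1.1 kcal/mol and 0.0 kcal/mol: this step lies inside that span. In eight of ten or more of these steps the class's median, added to the barrier at B3LYP/def2-SVP, gave the barrier at B3LYP-D3(BJ)/def2-SVP to within 0.6 kcal/mol: on a next step of the class computed alike allow for that much. This step's own sum, 56.1 kcal/mol, misses its barrier at B3LYP-D3(BJ)/def2-SVP by 0.1 kcal/mol: within the allowance.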